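`CO[B:5](OC)[CH2:4][C:7]#[C:9]c1ccccn1.[CH2:8]=[O:3]`

Six atoms form the ring in which the bonds change: B5, C4, C7, C9, C8 and O3, taken in order, with O3 closing back onto B5. The step as drawn is `CO[B:5](OC)[CH2:4][C:7]#[C:9]c1ccccn1.[CH2:8]=[O:3]>>CO[B:5](OC)[O:3][CH2:8][C:9](c1ccccn1)=[C:7]=[CH2:4]`. As drawn, from left to right, this step is a propargylboration of an aldehyde, in which the far end of the triple bond takes the carbonyl carbon over a ring of six.

The left side has two molecules. One is a boronic ester: B5 bears two methoxy groups and the methylene carbon C4, and C4 is joined to C7, one end of the C9-C7 triple bond. The other end, C9, carries a pyridine ring, attached through the ring carbon next to the nitrogen. The second molecule is formaldehyde, with C8 double-bonded to O3 and two hydrogens on C8. The right side has one molecule, an allene that is also a borate ester. Two bonds form: C9-C8 joins the former carbonyl carbon to the alkyne carbon that bears the pyridine ring, and B5-O3 joins boron to the former carbonyl oxygen. One bond breaks: C4-B5, which takes boron off the methylene carbon. O3-C8 drops to a single bond. C9-C7 drops to a double bond. C7-C4 rises to a double bond, and C4 becomes the terminal methylene of the allene unit. B5 ends up with three oxygens: the two of the methoxy groups and O3.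

The level is B3LYP-D3(BJ)/def2-SVP in the gas phase, for geometries and harmonic frequencies too; in this class two molecules become one; each reaction energy is the difference between the separate, relaxed molecules of the two sides: what the product side has, less what the reactant side has; each species counts as an ideal gas at 1 atm, 298.15 K. This step's reaction energy is -52.9 kcal/mol in electronic energy and -38.0 kcal/mol in free energy: a correction of +14.9 kcal/mol. +12.0 kcal/mol is the entropy term by itself: two freely moving molecules have become one, which trades translation and rotation for vibration; beside the entropy term stands +2.9 kcal/mol of zero-point energy and thermal enthalpy. Whatever the class, over 22,021 computed steps in which two molecules become one, the largest with 28 non-hydrogen atoms, the median correction is +18.1 kcal/mol, four in five from +16.1 kcal/mol to +19.7 kcal/mol; for a step whose class is not counted, that gives: electronic reaction energy plus 18.1 kcal/mol, margin 2.0 kcal/mol. The margin is too narrow for some kinds of joining, though, whose correction is only about 15 kcal/mol. The 34 steps counted for this class have their median correction at +15.9 kcal/mol, and four in five of the corrections lie between +14.8 kcal/mol and +16.7 kcal/mol; this step lies inside that range. For a further step of the class: add 15.9 kcal/mol to its electronic reaction energy to obtain the one in free energy; margin 1.1 kcal/mol, that range's farthest reach from its median; the margins told here describe the correction's spread, not the reaction energy's accuracy. On this step the coarser rule gives -34.8 kcal/mol against -38.0 kcal/mol computed: 3.2 kcal/mol apart, outside the coarser rule's margin of 2.0 kcal/mol. With the class known, -52.9 kcal/mol plus 15.9 kcal/mol comes to -37.0 kcal/mol, which leaves 1.0 kcal/mol to the computed -38.0 kcal/mol, inside the class's margin of 1.1 kcal/mol; the nearer estimate is the class's.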